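Start with what sits on the reacting atoms. In `CC(=O)/[CH:2]=[N+:5](/C)[O-:3]` the carbon C2 carries an acetyl group and is double-bonded to N5, which bears a methyl group, a formal positive charge and the negatively charged oxygen O3. In `CC(=O)O[CH:4]=[CH2:6]` the alkene carbon C4 carries an acetoxy group through oxygen, while C6 is a plain methylene end. The product `CC(=O)O[C@@H:4]1[O:3][N:5](C)[C@@H:2](C(C)=O)[CH2:6]1` shows where the ends have gone. C2-C6 forms and O3-C4 forms. C2-N5 drops to a single bond, and so does C6-C4. The acetoxy carbon ends up bonded to the ring oxygen, and the acetyl group stays on the carbon next to nitrogen.

At the saddle point the reacting atoms form a ring of five atoms, and the approach located is the endo one, with the carbonyl of the acetyl group on C2 turned s-trans to the C2-N5 double bond. That saddle point and the minima on both sides were optimised at B3LYP-D3(BJ)/def2-SVP in the gas phase; every other level named below is a single point on those structures.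

As a chemist who wants to quote a barrier for this cycloaddition, I have two plain questions. How high is the barrier at the level that found the geometry? And what number does each of the other levels return for the same step?

A convention is needed before any energy: what follows is electronic energy at B3LYP-D3(BJ)/def2-SVP in the gas phase wherever nothing else is named, with each barrier counted from the separated molecules. For the climb from the two separate molecules to the saddle point, with the saddle point and the minima on both sides kept as optimised at B3LYP-D3(BJ)/def2-SVP, the barrier in electronic energy above the separated molecules in the gas phase comes to 10.3 kcal/mol at B3LYP-D3(BJ)/def2-SVP, 19.6 kcal/mol at B3LYP/def2-SVP, 10.3 kcal/mol at B3LYP-D3(BJ)/6-31G(d), 12.1 kcal/mol at M06-2X/6-31G(d) and 17.2 kcal/mol at M06-2X/def2-TZVP.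

The energy of the whole step deserves its own look. The geometry's own level returns a reaction energy in electronic energy between the separate, relaxed molecules of the two sides at B3LYP-D3(BJ)/def2-SVP in the gas phase that comes to -33.2 kcal/mol. Next in the list stands a reaction energy in electronic energy between the separate, relaxed molecules of the two sides at B3LYP/def2-SVP//B3LYP-D3(BJ)/def2-SVP in the gas phase that comes to -26.2 kcal/mol. Then comes a reaction energy in electronic energy between the separate, relaxed molecules of the two sides at B3LYP-D3(BJ)/6-31G(d)//B3LYP-D3(BJ)/def2-SVP in the gas phase that comes to -34.6 kcal/mol. The computed values close with a reaction energy in electronic energy between the separate, relaxed molecules of the two sides at M06-2X/6-31G(d)//B3LYP-D3(BJ)/def2-SVP in the gas phase that comes to -44.4 kcal/mol and a reaction energy in electronic energy between the separate, relaxed molecules of the two sides at M06-2X/def2-TZVP//B3LYP-D3(BJ)/def2-SVP in the gas phase that comes to -37.1 kcal/mol.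

How does each barrier stand against that of the geometry's own level? Taking the levels in the same order, in electronic energy in the gas phase, the change from B3LYP-D3(BJ)/def2-SVP to B3LYP/def2-SVP//B3LYP-D3(BJ)/def2-SVP raises the barrier, counted from the separated molecules, by 9.3 kcal/mol. In electronic energy in the gas phase, the change from B3LYP-D3(BJ)/def2-SVP to B3LYP-D3(BJ)/6-31G(d)//B3LYP-D3(BJ)/def2-SVP moves the barrier, counted from the separated molecules, by 0.0 kcal/mol, which counts as about the same. In electronic energy in the gas phase, the change from B3LYP-D3(BJ)/def2-SVP to M06-2X/6-31G(d)//B3LYP-D3(BJ)/def2-SVP raises the barrier, counted from the separated molecules, by 1.7 kcal/mol. In electronic energy in the gas phase, the change from B3LYP-D3(BJ)/def2-SVP to M06-2X/def2-TZVP//B3LYP-D3(BJ)/def2-SVP raises the barrier, counted from the separated molecules, by 6.9 kcal/mol.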